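`C=[C:9]=[O:2].C[C:1](C)=[C:4]=O`

Two bonds have to be made in this reaction, C1-C9 and C4-O2, and two double bonds have to give way: C1-C4 drops to a single bond and C9-O2 drops to a single bond. The methyl member can stand as the drawn example: `C=[C:9]=[O:2].C[C:1](C)=[C:4]=O>>C=[C:9]1[O:2][C:4](=O)[C:1]1(C)C`. One reactant is common to the whole series, `C=[C:9]=[O:2]`. In it, O2 is the terminal oxygen and C9 is the carbon joined to that oxygen, with a methylene end on its other side. The second reactant, `C[C:1](C)=[C:4]=O` in the methyl member, has the same chain of two double bonds. There C4 is the central carbon, double-bonded to its own oxygen, and C1 is the carbon at the other end of the chain.

C1 joins C9 and O2 joins C4, so a ring closes through C9, O2, C4 and C1. The drawn product, `C=[C:9]1[O:2][C:4](=O)[C:1]1(C)C`, contains a four-membered ring with an exocyclic methylene group and a carbonyl group in the ring. Reading the product atom by atom, C1 ends with four single bonds: to C4, to C9, and to its two groups. C4 has single bonds to C1 and O2 and a double bond to its own oxygen. C9 keeps its double bond to the methylene end, and O2 has single bonds to C9 and C4.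

What differs from member to member is one group on C1. C1 carries a methyl group in every member, and the second group is the varied one: methyl in `C[C:1](C)=[C:4]=O`, methoxy in `CO[C:1](C)=[C:4]=O`, fluoro in `C[C:1](F)=[C:4]=O`, chloro in `C[C:1](Cl)=[C:4]=O` and isopropyl in `C[C:1](=[C:4]=O)C(C)C`. The varied group stands directly on a reacting atom, and the atom through which it is attached lies two bonds from C4. As drawn, the members fall into three groups by that attached atom: carbon in the methyl and isopropyl members, oxygen in the methoxy member, and a halogen in the fluoro and chloro members. The methyl and isopropyl members differ in the alkyl group, and the fluoro and chloro members in the halogen. The ring that closes and the place of the varied group are the same in all five.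

Three questions stay open at this point. How high is the climb from the separated molecules, and how wide is its spread across the five? Does the atom through which the group is attached sort the barriers into the three groups just drawn, or does the sorting cut across them? And which other quantity changes from member to member along with the climb?

One convention serves for all the energies below: the level is ωB97M-V/def2-TZVP//B3LYP-D3(BJ)/def2-SVP in the gas phase and the energies are given in electronic energy, unless something else is named; a barrier is counted from the separated molecules. Turning to the computed heights, the lowest barriers in electronic energy above the separated molecules at ωB97M-V/def2-TZVP//B3LYP-D3(BJ)/def2-SVP in the gas phase in the series are about the same: 14.7 kcal/mol for the methoxy member and 15.4 kcal/mol for the fluoro member. A second pair stands side by side: the barrier in electronic energy above the separated molecules at ωB97M-V/def2-TZVP//B3LYP-D3(BJ)/def2-SVP in the gas phase for the chloro member, 19.3 kcal/mol, and that for the isopropyl member, 18.5 kcal/mol, are about the same. That leaves an 18.2 kcal/mol barrier in electronic energy above the separated molecules at ωB97M-V/def2-TZVP//B3LYP-D3(BJ)/def2-SVP in the gas phase for the methyl member. The five members span a range of 4.6 kcal/mol between the lowest and the highest value of the barrier in electronic energy above the separated molecules at ωB97M-V/def2-TZVP//B3LYP-D3(BJ)/def2-SVP in the gas phase in the series.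

What, then, of the energy of the whole reaction? Each member closes the same ring, and the varied group is carried over on C1 into the product. In rising order of the reaction energy in electronic energy between the separate, relaxed molecules of the two sides at ωB97M-V/def2-TZVP//B3LYP-D3(BJ)/def2-SVP in the gas phase: the fluoro member, -39.3 kcal/mol, and the methoxy member, -39.0 kcal/mol, about the same; the chloro member, -32.7 kcal/mol; the isopropyl member, -31.5 kcal/mol, and the methyl member, -31.4 kcal/mol, about the same. Does the reaction energy go along with the barrier? Among the five members, in six of the seven pairs that differ in both, the lower barrier in electronic energy above the separated molecules at ωB97M-V/def2-TZVP//B3LYP-D3(BJ)/def2-SVP in the gas phase goes with the lower reaction energy between the separate, relaxed molecules of the two sides, in the other one with the higher. The next quantity belongs to the saddle point itself.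

For what comes next, bond orders are Wiberg bond orders in the IAO basis and charges are IAO charges, at B3LYP-D3(BJ)/def2-SVP. Where on the path does the saddle point lie? In the calculation, the transition state is early in all five members. Two distances describe each of these structures, C1-C9 and C4-O2, the two bonds that form. Among the members attached through carbon, the optimised structures have C1-C9 at 1.71 Å and C4-O2 at 2.40 Å at the transition state of the methyl member and C1-C9 at 1.75 Å and C4-O2 at 2.36 Å at the transition state of the isopropyl member. Among the halogen members they have C1-C9 at 1.78 Å and C4-O2 at 2.46 Å at the transition state of the chloro member and C1-C9 at 1.80 Å and C4-O2 at 2.59 Å at the transition state of the fluoro member. The remaining member has C1-C9 at 1.91 Å and C4-O2 at 2.43 Å at the transition state of the methoxy member. Which of the two new bonds has come further, in two members from different groups? C1-C9 is further along than C4-O2 at the transition state of the methoxy member, and at the transition state of the methyl member, C1-C9 is further along than C4-O2. Does the C4-O2 distance at the transition state go along with the barrier? Among the five members, in four of the five pairs that differ in both, the lower barrier in electronic energy above the separated molecules at ωB97M-V/def2-TZVP//B3LYP-D3(BJ)/def2-SVP in the gas phase goes with the longer C4-O2 distance at the transition state, in the other one with the shorter; in two further pairs the barrier differs though that distance does not.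

Now the charges at the saddle point. O2 belongs to the reactant common to all five members, and C1 carries the varied group. For the atom from the common reactant, in rising order of the charge on O2 at the transition state: the methyl member, -0.54 e, and the isopropyl member, -0.53 e, about the same; the chloro member, -0.50 e, and the fluoro member, -0.50 e, about the same; the methoxy member, -0.47 e. For the atom with the varied group, in rising order of the charge on C1 at the transition state: the isopropyl member, -0.07 e, and the chloro member, -0.06 e, and the methyl member, -0.05 e, about the same; the methoxy member, 0.11 e; the fluoro member, 0.21 e. Does the charge on C1 at the transition state go along with the barrier? Among the five members, in every pair that differs in both, the lower barrier in electronic energy above the separated molecules at ωB97M-V/def2-TZVP//B3LYP-D3(BJ)/def2-SVP in the gas phase goes with the more positive charge on C1 at the transition state; in one further pair the barrier differs though that charge does not.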